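Let us begin at the reactant end of the path, with both partners still exactly as drawn. Here is the step in front of you: `[CH:4]#[N+:1][NH-:9].N#Cc1cccc([C:3]#[CH:5])c1>>N#Cc1cccc(-[c:3]2[nH:9][n:1][cH:4][cH:5]2)c1`. As drawn, from left to right, this step is a 1,3-dipolar cycloaddition of a nitrile imine to an alkyne.

Read the left-hand partner atom by atom. It is `[CH:4]#[N+:1][NH-:9]`: C4 carries one hydrogen and a triple bond to N1, N1 bears the formal positive charge, and N9, joined to N1 by a single bond, bears the formal negative charge and a hydrogen of its own. The other partner is `N#Cc1cccc([C:3]#[CH:5])c1`. You see a benzene ring with two substituents in a meta relationship: a cyano group, and an alkyne whose inner carbon C3 is attached to the ring and whose terminal carbon C5 carries a hydrogen.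

Now look at the right-hand side, `N#Cc1cccc(-[c:3]2[nH:9][n:1][cH:4][cH:5]2)c1`. The product has a five-membered ring with two neighbouring nitrogens, attached to the benzene ring. Follow that ring round and you meet C3, N9, N1, C4 and C5. What has to happen? Two bonds form. C4-C5 joins the carbon end of one partner to the terminal carbon of the other, and N9-C3 joins the nitrogen end of the first partner to the ring-bearing carbon of the second. The cyano group sits on the benzene ring on both sides of the arrow.

You will need two conventions for what comes next. The level is B3LYP-D3(BJ)/def2-SVP in the gas phase, the energies are given in electronic energy and a barrier is counted from the complex of the two partners, unless something else is named. Charges are IAO charges and bond orders are Wiberg bond orders in the IAO basis.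

Now put your eye on the gap between C4 and C5, and on the gap between N9 and C3. Once 2% of the stretch of the path in which the bonds change lies behind, the electronic energy at B3LYP-D3(BJ)/def2-SVP in the gas phase has come to 7.4 kcal/mol above the complex of the two partners; C4-C5 measures 2.57 Å (bond order 0.09), N9-C3 measures 2.66 Å (0.06).

Where does the transition state lie, then? The transition state comes at 19% of the stretch of the path in which the bonds change. How high does it stand? In the calculation, the transition state carries a 10.2 kcal/mol barrier in electronic energy above the complex of the two partners at B3LYP-D3(BJ)/def2-SVP in the gas phase. Beside it stands an 11.6 kcal/mol barrier in electronic energy above the complex of the two partners at ωB97M-V/def2-TZVP//B3LYP-D3(BJ)/def2-SVP in the gas phase.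

How far have the two forming bonds come at the transition state? The two forming bonds have made 15% of their change in bond order at the transition state, on average: by that measure (under 40% early, over 60% late) it is early; where it lies on the way, in per cent of the stretch, is another measure. The path has a single stage.

Take C4-C5 and N9-C3 once more, toward the close of the stretch: what do you find there? Once 97% of the stretch of the path in which the bonds change lies behind, the electronic energy at B3LYP-D3(BJ)/def2-SVP in the gas phase has come to 89.7 kcal/mol below the complex of the two partners; C4-C5 measures 1.44 Å (bond order 1.28), N9-C3 measures 1.49 Å (1.14). At 97% of that stretch the path is not yet at its end: the energy there lies 15.1 kcal/mol above the minimum at the product end of the path. The step comes with a reaction energy that comes to -104.8 kcal/mol in electronic energy between the minima at the two ends of the path at B3LYP-D3(BJ)/def2-SVP in the gas phase.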